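A: The drawing `N#C[C:9]#[N+:10][N-:8][C:4]1=[C:7]([CH3:2])CCC1>>N#C/[CH:9]=[N:10]/[N:8]=[C:4]1/CCC[C:7]1=[CH2:2]` asks for H2-C2 to break and H2-C9 to form.

B: Where do those atoms sit?

A: H2 starts on the methyl carbon C2, which hangs on C7 of the ring. C7 is double-bonded to C4, C4 carries N8, and N8 is joined through N10 to C9, which bears the cyano group. In the product, the former H2 stands on C9.

B: What else changes as drawn?

A: C2-C7 rises to a double bond, C4-N8 rises to a double bond, and C7-C4 drops to a single bond. N10-C9 drops to a double bond.

B: What is this step, then?

A: The step drawn here, read from left to right, is a [1,6] shift of hydrogen from a methyl group, cis to the dipole on the far carbon of the vinyl group, to the nitrile carbon of an N-vinyl nitrile imine, giving an azine. This shift is one of two rival steps of this nitrile imine, and this calculation does not show it to beat the other, ring closure to a 4H-pyrazole.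

B: Then the questions are these. How high is the saddle point above the reactant? Is that height one number, or several? And where does the step end up?

A: Start with the convention: what follows is electronic energy at ωB97M-V/def2-TZVP on geometries from B3LYP-D3(BJ)/def2-SVP in the gas phase, with each barrier counted from the reactant at its lowest located minimum, wherever nothing else is named.

B: And the height?

A: The passage of H2 from C2 to C9 comes with a 26.3 kcal/mol barrier at ωB97M-V/def2-TZVP//B3LYP-D3(BJ)/def2-SVP in the gas phase, in electronic energy, above the reactant at its lowest located minimum.

B: Same structures, other levels?

A: Keeping the structures of the saddle point and of the minima on both sides as B3LYP-D3(BJ)/def2-SVP gave them, the barrier in electronic energy above the reactant at its lowest located minimum in the gas phase is 28.7 kcal/mol at B3LYP-D3(BJ)/def2-SVP, 28.0 kcal/mol at B3LYP-D3(BJ)/def2-TZVP, 28.8 kcal/mol at M06-2X/6-311+G(d,p), 30.1 kcal/mol at M06-2X/def2-TZVP and 26.3 kcal/mol at ωB97M-V/def2-TZVP.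

B: Measure those against the level that supplied the geometries.

A: Taking them one at a time, in electronic energy in the gas phase, the change from B3LYP-D3(BJ)/def2-SVP to B3LYP-D3(BJ)/def2-TZVP//B3LYP-D3(BJ)/def2-SVP moves the barrier, counted from the reactant at its lowest located minimum, by 0.7 kcal/mol: the two values count as about the same. Next, in electronic energy in the gas phase, the change from B3LYP-D3(BJ)/def2-SVP to M06-2X/6-311+G(d,p)//B3LYP-D3(BJ)/def2-SVP moves the barrier, counted from the reactant at its lowest located minimum, by 0.1 kcal/mol: the two values count as about the same. Then, in electronic energy in the gas phase, the change from B3LYP-D3(BJ)/def2-SVP to M06-2X/def2-TZVP//B3LYP-D3(BJ)/def2-SVP raises the barrier, counted from the reactant at its lowest located minimum, by 1.4 kcal/mol.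

B: And a continuum around the molecule?

A: Four settings answer that. At B3LYP-D3(BJ)/def2-SVP, in electronic energy, a conductor-like polarizable continuum model of acetonitrile in place of the gas phase lowers the barrier, counted from the reactant at its lowest located minimum, by 1.6 kcal/mol. Next, at B3LYP-D3(BJ)/def2-SVP, in electronic energy, the SMD (solvation model based on density) continuum model of acetonitrile in place of the gas phase lowers the barrier, counted from the reactant at its lowest located minimum, by 1.3 kcal/mol. Then, at B3LYP-D3(BJ)/def2-SVP, in electronic energy, a conductor-like polarizable continuum model of toluene in place of the gas phase moves the barrier, counted from the reactant at its lowest located minimum, by 0.8 kcal/mol: the two values count as about the same. Finally, at B3LYP-D3(BJ)/def2-SVP, in electronic energy, the SMD (solvation model based on density) continuum model of toluene in place of the gas phase moves the barrier, counted from the reactant at its lowest located minimum, by 0.1 kcal/mol: the two values count as about the same.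

B: Where does the step lead?

A: The path has a reaction energy of -30.9 kcal/mol at ωB97M-V/def2-TZVP//B3LYP-D3(BJ)/def2-SVP in the gas phase, in electronic energy, between the minima at the two ends of the path. It has a reaction energy of -21.2 kcal/mol at B3LYP-D3(BJ)/def2-SVP in the gas phase, in electronic energy, between the minima at the two ends of the path.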